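What happens in `CCC(=O)[C:2](=[O:3])[CH:7]=[C:9]=[O:8].FC(F)(F)[CH:4]=[O:5]>>CCC(=O)[C:2]1=[CH:7][C:9](=[O:8])[O:5][C@H:4](C(F)(F)F)[O:3]1`, how high is the barrier, and what does the transition state look like?

The forecaster thought that the central ketene carbon C9 would strongly attract the lone pair of the aldehyde oxygen O5. The step drawn here, read from left to right, is a [4+2] cycloaddition of an alpha-oxoketene with a carbonyl compound to a 1,3-dioxin-4-one. Partner A is `CCC(=O)[C:2](=[O:3])[CH:7]=[C:9]=[O:8]`, which bears C2, O3, C7, O8 and C9, and partner B is `[O:5]=[CH:4]C(F)(F)F`, which bears C4 and O5.

Two bonds form, O3-C4 and C9-O5. The new ring runs through C2, O3, C4, O5, C9 and C7 and back to C2. The product holds a six-membered ring. In the drawn product C2-C7 rises to a double bond, while O3-C2, C7-C9 and C4-O5 each drop to a single bond. C2 carries the propanoyl group and C4 carries the trifluoromethyl group.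

The forecaster reasoned that O3 would be a weak nucleophile, so it expected O3-C4 to lag. The forecaster reasoned that the trifluoromethyl group would make C4 unusually electrophilic but would dull O5. The forecaster expected these two effects to cancel in part. C9-O5 should then be the closer contact at the transition state, and O3-C4 should stay the looser one. The forecaster reasoned that this high-energy ketene should cyclize easily with a carbonyl partner. The forecaster judged the closure to a stable conjugated lactone to be strongly exothermic. The forecaster concluded that the transition state should be early, with both forming bonds still long.

Now the calculation. For the energies, barriers are counted from the separated molecules; unless something else is named they are given in electronic energy, in the gas phase, at ωB97X-D/def2-TZVP//B3LYP-D3(BJ)/def2-SVP. The path runs in one stage, and the transition state on it has a single imaginary frequency of 188i cm-1. Reaching that transition state means a barrier in electronic energy above the separated molecules at ωB97X-D/def2-TZVP//B3LYP-D3(BJ)/def2-SVP in the gas phase that comes to 7.1 kcal/mol. The blind forecast of 10.0 kcal/mol for the barrier in electronic energy above the separated molecules at ωB97X-D/def2-TZVP//B3LYP-D3(BJ)/def2-SVP in the gas phase was 2.9 kcal/mol too high. Over the whole step, the calculation gives a -25.8 kcal/mol reaction energy in electronic energy between the separate, relaxed molecules of the two sides at ωB97X-D/def2-TZVP//B3LYP-D3(BJ)/def2-SVP in the gas phase.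

Next come the two closing contacts. The optimised structure has O3-C4 measuring 2.02 Å at the transition state. The forecast of 2.30 Å for O3-C4 was 0.28 Å too long. The other contact of the ring shows C9-O5 measuring 2.09 Å. The forecast of 1.85 Å for C9-O5 was 0.24 Å too short. The path ends with O3-C4 measuring 1.41 Å at the product end of the path and C9-O5 measuring 1.39 Å.

What does it cost to bring the partners into this geometry? The transition state asks for 13.1 kcal/mol of electronic energy to distort partner A into its transition-state shape at B3LYP-D3(BJ)/def2-SVP in the gas phase. It also asks for 4.2 kcal/mol of electronic energy to distort partner B into its transition-state shape at B3LYP-D3(BJ)/def2-SVP in the gas phase. Set against these costs stands an electronic interaction energy of -18.0 kcal/mol between the two distorted partners at the transition state at B3LYP-D3(BJ)/def2-SVP in the gas phase. On the frontier orbitals, the gap from the HOMO of partner A to the LUMO of partner B at B3LYP-D3(BJ)/def2-SVP, 4.7 eV, is smaller than the gap from the HOMO of partner B to the LUMO of partner A at B3LYP-D3(BJ)/def2-SVP, 5.8 eV.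

The bond orders are of Wiberg's kind, in the IAO basis and the charges are IAO charges, at B3LYP-D3(BJ)/def2-SVP. As for the charge, partner A has given up 0.06 e of charge at the transition state, and partner B has taken up 0.06 e of charge at the transition state. Inside partner A the calculation finds a C2-C7 bond order of 1.26 at the transition state, a C7-C9 bond order of 1.42 and an O3-C2 bond order of 1.57. The carbonyl of partner B has a C4-O5 bond order of 1.67.

How far have the forming bonds come? O3-C4 has made 26% of its change in bond order, and C9-O5 has made 20% of its change in bond order. The forecast that O3-C4 would lag and stay the looser contact does not hold. On average the two forming bonds stand at 23% of their change in bond order. The blind forecast that the transition state would be early holds: this is an early transition state.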